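`Cl[C:1]1=[CH:2][CH:5]=[CH:8]C1.CC/[CH:3]=[CH:6]/C=O>>CC[C@H:3]1[C@:1]2(Cl)C[C@@H:8]([CH:5]=[CH:2]2)[C@@H:6]1C=O`

`Cl[C:1]1=[CH:2][CH:5]=[CH:8]C1.O=C/[CH:6]=[CH:3]/Cl>>O=C[C@H:6]1[C@H:8]2C[C@:1](Cl)([CH:2]=[CH:5]2)[C@@H:3]1Cl`

The pair shown is made of two reactions of a single class: from left to right as drawn, a Diels-Alder reaction each time.

Same in both reactions: the left-hand side pairs one ring with one open chain. The ring has five carbons, chlorine on C1, double bonds C1-C2 and C5-C8, and a methylene carbon linking C1 and C8. The chain is an aldehyde with a double bond C3-C6 and the formyl group on C6. The right-hand side is a single bicyclic molecule: a new six-membered ring runs through C1, C2, C5, C8, C6 and C3, and the methylene carbon now bridges C1 and C8.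

Bond bookkeeping, good for both members: two bonds form, C1-C3 and C8-C6. No link between two atoms is gone outright. C1-C2, C5-C8 and C3-C6 each drop to a single bond, and C2-C5 rises to a double bond.

The changed group: the ethyl member has an ethyl group on C3, the chloro member a chlorine atom on C3. On the left-hand side it stands directly on the double bond C3-C6. On the right-hand side it stands on ring carbon C3, now bonded to C1 and C6. Either way it sits on an atom whose bonds change, and next to C1 and C6, which are two more such atoms.

The four reaction energies are electronic energies, computed for the gas phase; for both members the reaction energy is taken between the separate, relaxed molecules of the two sides, right-hand side less left-hand side; lower means more negative or less positive, and a lower member is named only where the two differ by more than 1.0 kcal/mol; the four numbers rest on the structures optimised at B3LYP-D3(BJ)/def2-SVP.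

The ethyl member has a reaction energy of -25.0 kcal/mol at M06-2X/def2-TZVP, the chloro member one of -26.7 kcal/mol; the two differ by 1.7 kcal/mol, with the chloro member the lower.

The ethyl member's reaction energy at ωB97M-V/def2-TZVP amounts to -29.1 kcal/mol, the chloro member's to -30.8 kcal/mol; the two differ by 1.7 kcal/mol, with the chloro member the lower.

The chloro member's reaction energy less the ethyl member's equals the energy of an exchange on paper, in which the chloro member's reaction runs forwards and the ethyl member's backwards.

The shifts from M06-2X/def2-TZVP to ωB97M-V/def2-TZVP are -4.1 kcal/mol (the ethyl member) and -4.1 kcal/mol (the chloro member): the difference stays at -1.7 kcal/mol, the same to the tenth.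

For 3,579 pairs from 3,823 reactions of the class, one reaction energy shifts by 2.6 kcal/mol and a pair's difference by 0.2 kcal/mol (median sizes); in eight pairs out of ten the difference changes by 0.4 kcal/mol at most; of 2,149 pairs with a lower member at M06-2X/def2-TZVP, that member is still the lower at ωB97M-V/def2-TZVP in 2,058, the other one in none, and the call is too close in 91; this pair is part of that count.

Given a further pair from this class, the difference at M06-2X/def2-TZVP serves as the estimate at ωB97M-V/def2-TZVP, to within 0.4 kcal/mol eight times out of ten; of the 2,149 ranked pairs the ranking survives in 2,058; the 0.2 kcal/mol of a difference compares with 2.6 kcal/mol for a reaction energy on its own: at least double; agreement between the two settings is counted; the accuracy of either level is a separate matter.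

The rule holds exactly here: the difference is the same to the tenth at both settings; the ranking is the same both times: the chloro member lies lower at M06-2X/def2-TZVP and at ωB97M-V/def2-TZVP.

How often such an estimate holds was counted on some computed cases of the class; for further cases it may hold less often.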